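`C=C[C:8](C(=O)OC)=[N+:6]=[N-:2].c1cc(C[C:9]#[CH:4])co1`

Note to self, before the numbers. C8 carries the diazo nitrogens, a vinyl group and a methyl ester group. The alkyne is terminal: C4 has its hydrogen, and C9 has a methylene group that links it to a furan ring.

The reaction as drawn: `C=C[C:8](C(=O)OC)=[N+:6]=[N-:2].c1cc(C[C:9]#[CH:4])co1>>C=C[C@:8]1(C(=O)OC)[N:6]=[N:2][C:9](Cc2ccoc2)=[CH:4]1`

As drawn, from left to right, this step is a 1,3-dipolar cycloaddition of a diazo compound to an alkyne.

Reading across the arrow, C8-C4 forms and N2-C9 forms. C8, N6, N2, C9 and C4 make up a five-membered ring in the product. C8-N6 drops to a single bond, and the triple bond C4-C9 is drawn double on the product side. The vinyl and ester groups stay on C8, and the methylene group stays on C9.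

The saddle point and the minima on both sides were optimised at B3LYP-D3(BJ)/def2-SVP in the gas phase. At the saddle point the reacting atoms form a ring of five atoms, and the ester carbonyl group is s-trans to the C8-N6 bond. Each other level here is a single point on those geometries.

Open questions: how high is the barrier at the level of the geometry, and what is the reaction energy? Then, how many kcal/mol lie between that barrier and the barrier at each other level, and in which direction?

Unless something else is named, barriers are counted from the separated molecules and given in electronic energy, in the gas phase, at B3LYP-D3(BJ)/def2-SVP. For this step the calculation arrives at a 15.1 kcal/mol barrier at B3LYP-D3(BJ)/def2-SVP in the gas phase, in electronic energy, above the separated molecules. Across the whole step it has a -41.1 kcal/mol reaction energy at B3LYP-D3(BJ)/def2-SVP in the gas phase, in electronic energy, between the separate, relaxed molecules of the two sides.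

Now M06-2X/6-31G(d). This single point comes to an 18.1 kcal/mol barrier at M06-2X/6-31G(d)//B3LYP-D3(BJ)/def2-SVP in the gas phase, in electronic energy, above the separated molecules. In electronic energy in the gas phase, the change from B3LYP-D3(BJ)/def2-SVP to M06-2X/6-31G(d)//B3LYP-D3(BJ)/def2-SVP raises the barrier, counted from the separated molecules, by 3.0 kcal/mol. For the whole step there is a -46.8 kcal/mol reaction energy at M06-2X/6-31G(d)//B3LYP-D3(BJ)/def2-SVP in the gas phase, in electronic energy, between the separate, relaxed molecules of the two sides.

Two levels are left, and their names differ in the basis set alone. What does ωB97X-D/def2-SVP say? Its single point comes to a 19.1 kcal/mol barrier at ωB97X-D/def2-SVP//B3LYP-D3(BJ)/def2-SVP in the gas phase, in electronic energy, above the separated molecules. In electronic energy in the gas phase, the change from B3LYP-D3(BJ)/def2-SVP to ωB97X-D/def2-SVP//B3LYP-D3(BJ)/def2-SVP raises the barrier, counted from the separated molecules, by 4.0 kcal/mol. For the whole step it has a -47.5 kcal/mol reaction energy at ωB97X-D/def2-SVP//B3LYP-D3(BJ)/def2-SVP in the gas phase, in electronic energy, between the separate, relaxed molecules of the two sides.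

Last comes ωB97X-D/6-311+G(d,p), and with it a 20.8 kcal/mol barrier at ωB97X-D/6-311+G(d,p)//B3LYP-D3(BJ)/def2-SVP in the gas phase, in electronic energy, above the separated molecules. In electronic energy in the gas phase, the change from B3LYP-D3(BJ)/def2-SVP to ωB97X-D/6-311+G(d,p)//B3LYP-D3(BJ)/def2-SVP raises the barrier, counted from the separated molecules, by 5.7 kcal/mol. The whole step stands at a -44.6 kcal/mol reaction energy at ωB97X-D/6-311+G(d,p)//B3LYP-D3(BJ)/def2-SVP in the gas phase, in electronic energy, between the separate, relaxed molecules of the two sides.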